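`O=[c:3]1[o:6][c:5](-c2ccc(-c3cc(F)cc(F)c3)o2)[n:9][s:4]1>>O=[C:3]=[O:6].Fc1cc(F)cc(-c2ccc([C:5]#[N+:9][S-:4])o2)c1`

`CC(C)c1ccc(-[c:5]2[n:9][s:4][c:3](=O)[o:6]2)o1>>CC(C)c1ccc([C:5]#[N+:9][S-:4])o1.O=[C:3]=[O:6]`

As drawn, from left to right, either reaction is a loss of carbon dioxide from a 1,3,4-oxathiazol-2-one to a nitrile sulfide.

The single change between the two structures is the group on the furan ring: the 3,5-difluorophenyl member carries a 3,5-difluorophenyl ring there, and the isopropyl member carries an isopropyl group. Each reactant is a furan with substituents on the two carbons bonded to its ring oxygen. One of these substituents is the changed group, and the other is a five-membered heterocycle. The heterocycle is made up of C3, O6, C5, N9 and S4: C3 bears a carbonyl oxygen and is bonded to both S4 and O6, C5 is bonded to O6 and double-bonded to N9, and N9 is bonded to S4. The furan is attached through C5. In both members, C5-O6 and S4-C3 break. C3-O6 rises to a double bond, and C5-N9, double in the ring, is a triple bond in the product. The changed group stands neither on an atom that loses a bond nor next to one: between it and C5 lie the furan carbon that carries it, the furan oxygen and the furan carbon bonded to C5. The products of each member are carbon dioxide, which holds C3, O6 and the carbonyl oxygen, and a nitrile sulfide, in which C5, N9 and S4 form a chain with a positive charge on N9 and a negative charge on S4. The furan and its group remain on C5.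

No structure is optimised anew for either level: the geometries are those of B3LYP-D3(BJ)/def2-SVP; the kind of energy and the medium stay the same throughout: electronic energy, in the gas phase; the two barriers have one kind of zero: the reactant at its lowest located minimum; which barrier is the lower is said only for gaps over 1.0 kcal/mol.

At B3LYP-D3(BJ)/def2-SVP one finds a barrier of 35.4 kcal/mol for the 3,5-difluorophenyl member and of 34.7 kcal/mol for the isopropyl member: the two lie 0.7 kcal/mol apart, too close to call.

At ωB97M-V/def2-TZVP the barrier is 43.9 kcal/mol for the 3,5-difluorophenyl member and 42.2 kcal/mol for the isopropyl member; between the two lies a gap of 1.7 kcal/mol, the isopropyl member being the lower.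

The 3,5-difluorophenyl member's barrier moves by +8.5 kcal/mol from B3LYP-D3(BJ)/def2-SVP to ωB97M-V/def2-TZVP, the isopropyl member's by +7.5 kcal/mol; taken as the isopropyl member's barrier less the 3,5-difluorophenyl member's, the gap is -0.7 kcal/mol at B3LYP-D3(BJ)/def2-SVP and -1.7 kcal/mol at ωB97M-V/def2-TZVP, a move of 1.0 kcal/mol.

With 189 pairs of 157 reactions of this class counted, the same change of level moves a barrier by 7.5 kcal/mol in the median and a pair's gap by 0.4 kcal/mol, sizes without sign; eight of ten gaps move by 1.0 kcal/mol or less; where the gap is called at B3LYP-D3(BJ)/def2-SVP, in 73 pairs, the order holds at ωB97M-V/def2-TZVP in 71, turns in none and is too close to call in 2; this pair is among those counted.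

For a further pair of this class, carry the gap over from B3LYP-D3(BJ)/def2-SVP to ωB97M-V/def2-TZVP unchanged and allow 1.0 kcal/mol, which covers eight cases of ten; a single barrier is another matter: its median move, 7.5 kcal/mol, is at least twice the gap's, 0.4 kcal/mol; none of these numbers says how accurate either level is.

For this pair the gap's move is 1.0 kcal/mol: within the 1.0 kcal/mol of eight in ten; and an order that cannot be called at B3LYP-D3(BJ)/def2-SVP is called at ωB97M-V/def2-TZVP: the lower barrier is the isopropyl member's.

How often such an estimate holds was counted on some computed cases of the class; for further cases it may hold less often.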